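`Clc1ccc(/[CH:4]=[S+:8]/[O-:2])cc1.c1coc([C:6]#[CH:7])c1>>Clc1ccc([C@@H:4]2[S:8][O:2][C:6](c3ccco3)=[CH:7]2)cc1`

`Clc1ccc(/[CH:4]=[S+:8]/[O-:2])cc1.FC(F)(F)[C:6]#[CH:7]>>FC(F)(F)[C:6]1=[CH:7][C@H:4](c2ccc(Cl)cc2)[S:8][O:2]1`

Taken from left to right as drawn, the one reaction is a 1,3-dipolar cycloaddition of a sulfine (a thiocarbonyl oxide) to an alkyne and so is the other.

One group is swapped between the two drawings, and it stands on C6. The 2-furyl member has a furan ring there, joined through the ring carbon next to the ring oxygen; the trifluoromethyl member has a carbon bearing three fluorines.

The left-hand side of each member holds two molecules. In the sulfine, C4 bears one hydrogen and a chlorophenyl ring and is double-bonded to S8, and S8 is bonded to O2, with a formal plus charge on S8 and a formal minus charge on O2. In the alkyne, C6 is triple-bonded to C7, and C7 ends in a hydrogen.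

The right-hand side of each member holds one molecule, built on a ring of five atoms: C4, C7, C6, O2 and S8. Two bonds stand there that the left-hand side lacks: C4-C7 and O2-C6. No bond between labelled atoms is gone. C4-S8 drops to a single bond, and C7-C6, triple on the left-hand side, is double on the right-hand side. The formal charges on S8 and O2 are gone.

The changed group sits directly on an atom whose bonds change. On the left-hand side, its carbon of attachment is bonded to C6 of the triple bond; on the right-hand side, C6 is the ring carbon that holds O2 and the double bond to C7.

The structures of reactants and products were optimised once, at B3LYP-D3(BJ)/def2-SVP, and both levels use them; both reaction energies are defined alike: the difference between the separate, relaxed molecules of the two sides, with the left-hand side subtracted; the reaction energies compared are electronic ones, for the gas phase; reaction energies are ranked with their signs, the more negative being the lower, and not ranked at 1.0 kcal/mol or less apart.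

Taken at B3LYP/def2-SVP, the reaction energy is -56.5 kcal/mol in the 2-furyl member's case and -59.0 kcal/mol in the trifluoromethyl member's: the trifluoromethyl member is lower in reaction energy by 2.5 kcal/mol.

For the reaction energy at B3LYP-D3(BJ)/def2-SVP the calculation returns -63.5 kcal/mol for the 2-furyl member and -65.6 kcal/mol for the trifluoromethyl member: a difference of 2.1 kcal/mol, and the trifluoromethyl member lies lower.

Subtracting the 2-furyl member's reaction energy from the trifluoromethyl member's gives the energy of a formal exchange: the trifluoromethyl member's reaction forwards, the 2-furyl member's backwards.

The 2-furyl member's reaction energy shifts by -7.0 kcal/mol between B3LYP/def2-SVP and B3LYP-D3(BJ)/def2-SVP; the trifluoromethyl member's shifts by -6.6 kcal/mol; with its sign, the difference is -2.5 kcal/mol before and -2.1 kcal/mol after the change, 0.4 kcal/mol apart.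

Within the class (566 counted pairs from 461 reactions), the median shift of a reaction energy is 8.4 kcal/mol in size, the median change of a difference 0.7 kcal/mol; eight in ten differences change by 1.3 kcal/mol or less; a lower member is named at B3LYP/def2-SVP in 429 pairs; at B3LYP-D3(BJ)/def2-SVP that member stays lower in 390, gives way in 1, and the call is too close in 38; this pair is part of that count.

For one more pair from the class, take the difference at B3LYP-D3(BJ)/def2-SVP to be its value at B3LYP/def2-SVP: within 1.3 kcal/mol of that value eight times out of ten; the lower member stays the lower in 390 of 429 pairs that can be ranked; single reaction energies are shifted at least twice as much, 8.4 kcal/mol against 0.7 kcal/mol in the median; the accuracy of either level is not what these counts test.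

Carried over unchanged, this pair's difference would be off by 0.4 kcal/mol, within the 1.3 kcal/mol allowed; the trifluoromethyl member stays the lower member, at B3LYP/def2-SVP and at B3LYP-D3(BJ)/def2-SVP.

How often such an estimate holds was counted on some computed cases of the class; for further cases it may hold less often.

The def2-SVP basis is too small for the bonds of oxidised sulfur. B3LYP-D3(BJ)/def2-SVP puts the reaction energies too low: on the same geometries ωB97M-V/def2-TZVP gives -54.5 kcal/mol for the 2-furyl member and -56.2 kcal/mol for the trifluoromethyl member.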